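Question: for the loss of carbon monoxide from `N#[C:8][C:1](=[O:9])[CH:3]=O`, how much does the computed barrier move when the level of theory is changed while the structures are kept?

The bonds change within a ring of three atoms at the saddle point: C1, C3 and C8. In the labelled reactant `N#[C:8][C:1](=[O:9])[CH:3]=O`, C1 is the ketone carbon. It carries O9 and stands between the cyano carbon C8 and the aldehyde carbon C3. The products are `[O+:9]#[C-:1]` and `N#[C:8][CH:3]=O`. To get there, C3-C1 breaks and C1-C8 breaks, so C1 leaves with O9 as carbon monoxide. In the same step C3-C8 forms, which joins the cyano group directly to the aldehyde carbon. One molecule becomes two, with two bonds broken and one bond formed.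

The saddle point and the minima on both sides of it were optimised at B3LYP-D3(BJ)/def2-SVP in the gas phase. Each of the other levels is a single point on those structures. Three questions are open. What does leaving out the dispersion term do to the barrier? What does going to each of the two levels with the other basis set do to it? How high is the barrier at each level?

An energy needs its convention before it can be read: barriers are counted from the minimum at the reactant end of the path; unless something else is named they are given in electronic energy, in the gas phase, at B3LYP-D3(BJ)/def2-SVP.

The shifts come before the barriers themselves, with the levels taken one by one. For the level that shares its basis set with the geometry's own level, the finding is this: set against B3LYP-D3(BJ)/def2-SVP, B3LYP/def2-SVP//B3LYP-D3(BJ)/def2-SVP moves the barrier, counted from the minimum at the reactant end of the path, by 0.1 kcal/mol, which counts as about the same, both in electronic energy in the gas phase. Next in the order of levels, set against B3LYP-D3(BJ)/def2-SVP, M06-2X/def2-TZVP//B3LYP-D3(BJ)/def2-SVP lowers the barrier, counted from the minimum at the reactant end of the path, by 2.5 kcal/mol, both in electronic energy in the gas phase. For the third of the single-point levels, set against B3LYP-D3(BJ)/def2-SVP, ωB97M-V/def2-TZVP//B3LYP-D3(BJ)/def2-SVP lowers the barrier, counted from the minimum at the reactant end of the path, by 2.2 kcal/mol, both in electronic energy in the gas phase.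

With the shifts stated, the heights of the barrier to the extrusion of C1 and O9 are taken in the same order of levels. According to the calculation, keeping the structures of the saddle point and of the minima on both sides as B3LYP-D3(BJ)/def2-SVP gave them, the barrier in electronic energy above the minimum at the reactant end of the path in the gas phase is 56.1 kcal/mol at B3LYP-D3(BJ)/def2-SVP, 56.0 kcal/mol at B3LYP/def2-SVP, 53.6 kcal/mol at M06-2X/def2-TZVP and 54.0 kcal/mol at ωB97M-V/def2-TZVP.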